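In `[CH:7]1=[CH:2][C@H:1](C2CCC2)O[CH2:9]1`, C1 carries the cyclobutyl group, H1 and the ring oxygen; C9 carries H9 and the same oxygen, and the ring's double bond joins C2 to C7. As drawn, from left to right, this step is a loss of dihydrogen from a five-membered ring (a 1,4-elimination across the ring). H1-C1 and C9-H9 break, and H1-H9 forms. C1-C2 and C7-C9 each rise to a double bond, and C2-C7 drops to a single bond. The products are `c1coc(C2CCC2)c1` and dihydrogen.

The forecaster reasoned that giving up two bonds to carbon for the one bond in dihydrogen would be costly in electronic energy. It expected the gain from forming the furan ring to fall short of that cost, which would leave the reaction uphill. The forecaster pictured a tight transition state in which H1 and H9 would have to approach each other as both bonds to carbon stretch. The forecaster argued that a ring with a weaker aromatic payoff should sit toward the upper part of the range for comparable dehydrogenations.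

The level is ωB97M-V/def2-TZVP//B3LYP-D3(BJ)/def2-SVP in the gas phase and the energies are given in electronic energy, unless something else is named; a barrier is counted from the reactant at its lowest located minimum. The starting figure for this step is a barrier of 53.1 kcal/mol in electronic energy above the reactant at its lowest located minimum at ωB97M-V/def2-TZVP//B3LYP-D3(BJ)/def2-SVP in the gas phase. The blind forecast of 52.0 kcal/mol for the barrier in electronic energy above the reactant at its lowest located minimum at ωB97M-V/def2-TZVP//B3LYP-D3(BJ)/def2-SVP in the gas phase came out 1.1 kcal/mol too low, which counts as a hit. Next in line comes a barrier of 48.3 kcal/mol in electronic energy with zero-point energy above the reactant at its lowest located minimum at ωB97M-V/def2-TZVP//B3LYP-D3(BJ)/def2-SVP in the gas phase. The enthalpy of activation is the enthalpy of the transition state minus that of the reactant. For this quantity the calculation places a barrier of 48.0 kcal/mol in enthalpy above the reactant at its lowest located minimum at ωB97M-V/def2-TZVP//B3LYP-D3(BJ)/def2-SVP in the gas phase. The free energy is the next kind to consider, and here the step has a barrier of 48.7 kcal/mol in free energy (harmonic, 1 atm) above the reactant at its lowest located minimum at ωB97M-V/def2-TZVP//B3LYP-D3(BJ)/def2-SVP in the gas phase. The treatment of the low modes comes next, with a barrier of 48.7 kcal/mol in free energy (low modes after Grimme, 1 atm) above the reactant at its lowest located minimum at ωB97M-V/def2-TZVP//B3LYP-D3(BJ)/def2-SVP in the gas phase. The change of standard state comes with a barrier of 48.7 kcal/mol in free energy (harmonic, 1 M) above the reactant at its lowest located minimum at ωB97M-V/def2-TZVP//B3LYP-D3(BJ)/def2-SVP in the gas phase and a barrier of 48.7 kcal/mol in free energy (low modes after Grimme, 1 M) above the reactant at its lowest located minimum at ωB97M-V/def2-TZVP//B3LYP-D3(BJ)/def2-SVP in the gas phase.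

One further starting point remains, and from it the saddle point stands at a barrier of 53.1 kcal/mol in electronic energy above the minimum at the reactant end of the path at ωB97M-V/def2-TZVP//B3LYP-D3(BJ)/def2-SVP in the gas phase. Between the two sides of the step, the calculation finds a 13.3 kcal/mol reaction energy in electronic energy between the separate, relaxed molecules of the two sides at ωB97M-V/def2-TZVP//B3LYP-D3(BJ)/def2-SVP in the gas phase. The blind forecast of 12.0 kcal/mol for the reaction energy in electronic energy between the separate, relaxed molecules of the two sides at ωB97M-V/def2-TZVP//B3LYP-D3(BJ)/def2-SVP in the gas phase came out 1.3 kcal/mol too low, which counts as a hit.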